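Look at the two molecules with me, and begin where the forecaster began. The forecaster thought at once of a ring closure between a three-atom unit and a double bond. To keep the names straight, partner A is `COC(=O)[CH:4]=[N+:9]=[N-:6]`, which bears C4, N6 and N9, and partner B is `[CH2:3]=[CH:1]N(C)C`, which bears C1 and C3. From the drawings you can read what must happen. C4-C1 forms and N6-C3 forms, and the product `COC(=O)[C@H]1N=NC[C@H]1N(C)C` holds a ring of five atoms with the ester group and the dimethylamino group on neighbouring ring carbons.

What did the forecaster make of the two substituents? The forecaster reasoned that the ester group would pull electron density out of the diazo unit and bring its empty orbital down in energy. It reasoned that the dimethylamino group would push electron density into the alkene and bring its filled orbital up. The forecaster concluded that the filled orbital of the enamine and the empty orbital of the diazo compound would be the controlling pair. The filled orbital was expected to be concentrated on the terminal carbon C3, and the empty one was expected to be concentrated on the terminal nitrogen N6. From this the forecaster inferred that N6-C3 should be the tighter contact at the saddle point and that C4-C1 should still be much longer. The forecaster argued that a strong electronic match and a strongly heat-releasing ring closure should place the transition state early on the path. On the same argument it expected a rather easy climb from the complex of the two molecules.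

Now to the calculation, and geometry comes first. How close has the nitrogen end come? The optimised saddle point has an N6-C3 distance of 2.01 Å at the transition state. The forecast of 2.10 Å for N6-C3 was 0.09 Å too long, which counts as a hit. And the carbon end? There the same structure shows a C4-C1 distance of 2.40 Å. For this contact, the forecast of 2.55 Å for C4-C1 was 0.15 Å too long, which counts as a hit.

Distances tell you where the atoms are; how far has the bonding itself come? One convention is needed here: charges are IAO charges and bond orders are Wiberg bond orders in the IAO basis, at B3LYP-D3(BJ)/def2-SVP. In these terms N6-C3 stands at 48% of its change in bond order at the transition state, and C4-C1 stands at 28% of its change in bond order. You can also take both contacts at once: on average the two forming bonds stand at 38% of their change in bond order. Where on the path does that put the saddle point? The blind forecast that the transition state would be early holds: the saddle point is early.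

You may also ask what passes between the two molecules at this point. In the calculation, partner B has given up 0.23 e of charge at the transition state. The orbital energies of the separate molecules are available as well: the gap from the HOMO of partner B to the LUMO of partner A at B3LYP-D3(BJ)/def2-SVP, 3.2 eV, is smaller than the gap from the HOMO of partner A to the LUMO of partner B at B3LYP-D3(BJ)/def2-SVP, 7.9 eV.

That leaves the height of the climb. Before any energy, note the convention: barriers are counted from the complex of the two partners; unless something else is named they are given in enthalpy, in the gas phase, at ωB97M-V/def2-TZVP//B3LYP-D3(BJ)/def2-SVP. Where does the path end? The ring closure comes with a reaction energy in enthalpy between the minima at the two ends of the path at ωB97M-V/def2-TZVP//B3LYP-D3(BJ)/def2-SVP in the gas phase that comes to -16.2 kcal/mol. How high is the saddle point? With the functional used for the geometry you get a 23.8 kcal/mol barrier in enthalpy above the complex of the two partners at B3LYP-D3(BJ)/def2-SVP in the gas phase. The reference method yields a 28.7 kcal/mol barrier in enthalpy above the complex of the two partners at ωB97M-V/def2-TZVP//B3LYP-D3(BJ)/def2-SVP in the gas phase. On the climb, the blind forecast of 13.0 kcal/mol for the barrier in enthalpy above the complex of the two partners at ωB97M-V/def2-TZVP//B3LYP-D3(BJ)/def2-SVP in the gas phase was 15.7 kcal/mol too low.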